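`C[C:1](=O)[C:2](=[O:8])/[C:3](N)=[CH:9]\[NH2:5]`

The two bonds at stake, C1-C9 to be made and C2-C1 to be broken, are labelled in this drawing: `C[C:1](=O)[C:2](=[O:8])/[C:3](N)=[CH:9]\[NH2:5]>>C[C:1](=O)[CH:9]([C:3](N)=[C:2]=[O:8])[NH2:5]`. The bonds that change in this step: a carbon-carbon bond forms, a carbon-carbon bond breaks, a carbon-carbon single bond becomes a double bond and a carbon-carbon double bond becomes a single bond; the members of its class, steps that start from one molecule, drawn from two public data sets and recomputed here, share this pattern. The sorting looks at the changing bonds and at which of them share an atom, at nothing beyond in the molecule; the members hold up to 10 non-hydrogen atoms. The reactant is an open chain of five carbons, and no ring is drawn on either side of the arrow. Reactant and product hold the same atoms, nine of them apart from hydrogen, and neither molecule bears a formal charge. The chain starts with a methyl group on C1. C1 is the carbonyl carbon of an acetyl group, and this group is attached to C2. C2 is a second carbonyl carbon, with O8 as its oxygen, and the two carbonyl groups are neighbours through C2-C1. C3, next along the chain, carries an amino group and is double-bonded to C9. C9 carries one hydrogen and the amino nitrogen N5, so each alkene carbon bears an amino group. C2-C1 breaks, which takes the acetyl group off C2, and C1-C9 forms, which puts it on C9. C2-C3 rises to a double bond and C3-C9 drops to a single bond. The product is a ketene, with C2 double-bonded to both C3 and O8 and bearing nothing else. C9 now bears the acetyl group, N5, C3 and one hydrogen, all through single bonds. At the saddle point four of the labelled atoms form a ring, and the other labelled atoms lie outside it. In this class one molecule passes through the saddle point; its barriers here are measured from the minimum at the reactant end of the path, at B3LYP-D3(BJ)/def2-SVP, on that level's own geometries and harmonic frequencies, the gas ideal at 1 atm, 298.15 K. Zero-point energy, thermal enthalpy and entropy all change on the way up; the first two changes, and minus the temperature times the third, make the electronic barrier a free energy of activation. The electronic barrier of this step, 76.8 kcal/mol, becomes 74.7 kcal/mol in free energy: the correction amounts to -2.1 kcal/mol. Over 812 counted steps of the class: a median correction of -2.1 kcal/mol, -3.8 kcal/mol to -0.1 kcal/mol for four in five; this step's correction lies inside that range. With only the electronic barrier of a further step in hand: take off 2.1 kcal/mol, keep 2.0 kcal/mol as margin; at least four of five counted steps lay inside. On this step the rule predicts 74.7 kcal/mol, the calculation finds 74.7 kcal/mol, 0.0 kcal/mol away, inside the margin.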